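The problem is set as follows. Given the rearrangement `N[C:1](=O)[N+:6]([O-:2])=[C:5](N)N>>N[C:1](=O)[O:2][N:6]=[C:5](N)N`, how high is the barrier, and where between reactant and product does the transition state stand? On the convention of the answer: energies are given in electronic energy at B3LYP-D3/TZVP in the gas phase, unless something else is named, and a barrier is counted from the reactant as the data set optimised it on its own. The energies are the RGD1 data set's own, at B3LYP-D3/TZVP; the set assigned the saddle point to this reaction with a trained classifier and reports no path followed from it at a DFT level; bond orders and charges are ours, at B3LYP-D3(BJ)/def2-SVP on the data set's geometries.

The solution begins with the drawn structures. In the reactant, N6 carries a formal positive charge and holds three partners: the carbonyl carbon C1 of a carbamoyl group, the negatively charged oxygen O2, and C5, which bears two amino groups. In the product, the carbamoyl carbon sits on oxygen and both formal charges are gone. Setting the two pictures side by side, C1-O2 forms and C1-N6 breaks, while N6 and O2 stay bonded to each other. The three reacting atoms therefore make a ring of three atoms at the saddle point, and the step is a shift of the carbamoyl group from nitrogen to the neighbouring oxygen.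

What would one expect for the height of the barrier? The forecaster reasoned that so small a ring should keep the barrier from being small. It reasoned also that the short distance between nitrogen and oxygen would keep the migrating carbon within reach. The forecaster thought that the amino group on C1 would make this carbon a poorer target for the oxygen, while it thought that the two amino groups on C5 would help as the acyl group departs. The forecaster expected a product much more stable than the reactant, and it expected this driving force to help as well. A barrier of middling height was guessed from these considerations.

For this case the calculation gives a barrier of 40.2 kcal/mol in electronic energy at B3LYP-D3/TZVP in the gas phase (above the reactant as the data set optimised it on its own). On the height of the barrier, the blind forecast of 29.0 kcal/mol for the barrier in electronic energy at B3LYP-D3/TZVP in the gas phase (above the reactant as the data set optimised it on its own) came out 11.2 kcal/mol too low. For the balance of the two sides the calculation gives a reaction energy of -5.6 kcal/mol in electronic energy at B3LYP-D3/TZVP in the gas phase (between the molecules of the two sides, each as the data set optimised it on its own). The way back has a reverse barrier of 45.8 kcal/mol in electronic energy at B3LYP-D3/TZVP in the gas phase (above the product as the data set optimised it on its own).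

The next question is the geometry of the three-membered ring. The forecaster expected both partial bonds to be long and alike at the saddle point, and it expected the breaking bond to be somewhat the longer of the two. The calculated saddle point shows 1.68 Å for C1-O2 and 1.59 Å for C1-N6 at the transition state. For the forming bond, the forecast of 1.85 Å for C1-O2 came out 0.17 Å too long. For the breaking bond, the forecast of 1.90 Å for C1-N6 came out 0.31 Å too long.

The remaining question is how far the bonding has changed at the saddle point. On the meaning of the quantities used: charges are IAO charges and bond orders are Wiberg bond orders in the IAO basis, at B3LYP-D3(BJ)/def2-SVP on the data set's geometries. The calculation gives a C1-O2 bond order of 0.48 at the transition state and a C1-N6 bond order of 0.62. As shares of the whole change, C1-O2 has made 47% of its change in bond order, and C1-N6 has made 38% of its change in bond order. Over both bonds, on average the two forming and breaking bonds stand at 43% of their change in bond order. On the position, the transition state is central. The neighbouring bond to the diamino carbon has a C5-N6 bond order of 1.32 at the transition state. The charges in the ring are a charge of 0.56 e on C1, a charge of -0.49 e on O2 and a charge of -0.17 e on N6.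

Answer: a barrier of 40.2 kcal/mol in electronic energy at B3LYP-D3/TZVP in the gas phase (above the reactant as the data set optimised it on its own); a central transition state.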